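Take the bonds that form and break first, in the step you asked about: `CN1CC[C@H](Oc2cc[c:4]([Br:1])nn2)C1.[Cu:3]<-1(<-[n]2c(-c3[n]1ccc(c3)C(C)(C)C)cc(cc2)C(C)(C)C)[N:2]1CCCC1=O>>[Cu:3]<-1([c:4]2nnc(O[C@@H]3CN(CC3)C)cc2)([N:2]2C(CCC2)=O)(<-[n]2ccc(C(C)(C)C)cc2-c2[n]1ccc(C(C)(C)C)c2)[Br:1]`. As the drawing has it, Cu3-C4 and Cu3-Br1 form, and C4-Br1 breaks. What happens here is the cleavage of an aryl-halogen bond at a neutral copper complex, an oxidative addition. Now read the aryl partner. It is a pyridazine ring in which C4 carries Br1 and sits beside a ring nitrogen, while the ring carbon across from C4 carries an oxygen. That oxygen leads to a pyrrolidine ring with a methyl group on its nitrogen, and this whole side of the molecule comes through the drawing with its connections unchanged. Both energies and geometries stem from a neural network potential named OrbMol v2.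

Next, look at what sits on the metal. In the starting complex Cu3 carries di-tert-butylbipyridine and a deprotonated pyrrolidinone. The bipyridine is two pyridine rings joined at a carbon of each, and every pyridine ring carries a tert-butyl group. In the drawing an arrow marks a bond for which the ligand gives both electrons. Both bipyridine nitrogens are drawn in that way, whereas N2, the ring nitrogen of the pyrrolidinone, sits beside the carbonyl carbon and has an ordinary bond to Cu3.

The drawing leaves some things open, and they are worth asking. Do the two partners start as separate molecules? The two molecules form a single complex at the start. Where, then, is the aryl halide at that point? The aryl halide is not yet bound to Cu3 at the start, and its approach is part of the climb. Which spin state was followed? All three points were computed with paired spins, as a singlet.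

Now follow the shape through the three points. What happens to the bond that breaks? C4-Br1 goes from 1.90 Å at the outset to 2.25 Å at the top and to 2.96 Å at the finish. Where do the new bonds stand? At the top Cu3-C4 is 2.03 Å, at the finish 1.88 Å, and at the top Cu3-Br1 is 2.39 Å, at the finish 2.33 Å. What about the pyrrolidinone nitrogen on the metal? Cu3-N2 is 1.96 Å at the top and 1.88 Å at the finish. And how do the groups around Cu3 arrange themselves? At the top the angle C4-Cu3-Br1 is 60°, at the finish 89°, and the angle N2-Cu3-C4 is 89° at the top and 79° at the finish.

Finally, turn to the energies. OrbMol v2 imitates ωB97M-V/def2-TZVPD, and a small network taught at this level on like steps corrected its electronic energies. The electronic energies hold no zero-point energy. Gas-phase electronic energy is meant, counted from the starting form. The step has to cross a barrier that comes to 27.9 kcal/mol. The barrier starts from one arrangement and conformer of the partners, and a lower one may exist. The second minimum sits 19.0 kcal/mol above the first, and from there the path has a barrier of 8.9 kcal/mol for the way back. Only this step of the cycle was calculated.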